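The step to be worked out is `C/[C:1](O)=[N:5]\[CH:3](N)[NH2:7]>>C[C@:1](O)(/[N:5]=[CH:3]\N)[NH2:7]`, in which an amino group changes its carbon inside one molecule. How high is the barrier, and how long are C1-N7 and C3-N7 at the transition state? The convention for the answer is this: unless something else is named, an energy here is an electronic energy at B3LYP-D3/TZVP in the gas phase, and a barrier is counted from the reactant as the data set optimised it on its own. The energies are the RGD1 data set's own, at B3LYP-D3/TZVP; the set assigned the saddle point to this reaction with a trained classifier and reports no path followed from it at a DFT level; bond orders and charges are ours, at B3LYP-D3(BJ)/def2-SVP on the data set's geometries.

Which bonds change? In the reactant, N7 is the nitrogen of an amino group on C3. C3 also bears a second amino group and is singly bonded to N5. N5 is doubly bonded to C1, and C1 carries a methyl group and a hydroxyl group. In the product, N7 sits on C1, and the double bond is drawn between N5 and C3. So C1-N7 forms and C3-N7 breaks. C1-N5 drops to a single bond, and C3-N5 rises to a double bond.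

What kind of transition state does this ask for? The reacting atoms are C1, N5, C3 and N7, and they form a ring of four atoms, with N7 held between the two carbons.

How high should the climb be? The forecaster reasoned that the lone pair on N7 could attack C1 as the electrophilic end of the double bond. It reasoned that the second amino group on C3 could push electron density toward C3 as the old bond stretches, so that one step without separated ions should be possible. The forecaster argued that a four-membered ring is a costly arrangement, that the lone pair would have to line up with both carbons at once, and that the double bond would have to be disrupted. A high barrier was therefore expected.

For this case the calculation gives a barrier of 43.1 kcal/mol in electronic energy at B3LYP-D3/TZVP in the gas phase (above the reactant as the data set optimised it on its own). On that number, the blind forecast of 42.0 kcal/mol for the barrier in electronic energy at B3LYP-D3/TZVP in the gas phase (above the reactant as the data set optimised it on its own) came out 1.1 kcal/mol too low, which counts as a hit.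

What lies on the other side? The calculation gives a reaction energy of -9.0 kcal/mol in electronic energy at B3LYP-D3/TZVP in the gas phase (between the molecules of the two sides, each as the data set optimised it on its own). For the way back it gives a reverse barrier of 52.1 kcal/mol in electronic energy at B3LYP-D3/TZVP in the gas phase (above the product as the data set optimised it on its own).

How long are the two bonds to N7 at the saddle point? The forecaster pictured a geometry close to symmetric, since both carbons should be sharing in a carbon-nitrogen double bond that is either appearing or disappearing. It reasoned that the hydroxyl and methyl groups would make C1 the less willing electrophile, so the forming bond was expected to be slightly longer than the breaking one. Both distances were expected to be stretched well beyond a normal single bond.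

The calculated saddle point shows 1.71 Å for C1-N7 and 1.58 Å for C3-N7 at the transition state. For the forming bond, the forecast of 2.05 Å for C1-N7 came out 0.34 Å too long. For the breaking bond, the forecast of 1.95 Å for C3-N7 came out 0.37 Å too long.

How far has each bond changed? A word on the measure comes beforehand: the bond orders are of Wiberg's kind, in the IAO basis and the charges are IAO charges, at B3LYP-D3(BJ)/def2-SVP on the data set's geometries. On that measure, C1-N7 has made 64% of its change in bond order at the transition state, and C3-N7 has made 19% of its change in bond order. In bond orders, the saddle point has C1-N7 with a bond order of 0.65 and C3-N7 with a bond order of 0.82.

Answer: a barrier of 43.1 kcal/mol in electronic energy at B3LYP-D3/TZVP in the gas phase (above the reactant as the data set optimised it on its own); C1-N7 at 1.71 Å and C3-N7 at 1.58 Å at the transition state.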